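`C[CH:3](C[C:6](N)=[O:8])[CH:7]=O`

The bonds to be made and broken lie among C3, C6, C7 and O8 in `C[CH:3](C[C:6](N)=[O:8])[CH:7]=O>>C[CH:3]1C[C:6]1(N)[O:8][CH:7]=O`. In this step, as in every member of its class, a carbon-carbon bond forms, a carbon-oxygen bond forms, a carbon-carbon bond breaks and a carbon-oxygen double bond becomes a single bond; the members are steps that start from one molecule, all from two public data sets and recomputed here. In the steps of one class the same bonds change and the same ones share an atom; the members have at most 10 non-hydrogen atoms.

The starting molecule is an open chain with two carbonyl groups. C3 is a branching carbon: it bears a methyl group and a hydrogen, and it links C7 to a methylene carbon. C7 is an aldehyde carbon, with its hydrogen and its doubly bonded oxygen. The methylene carbon is joined to C6, the carbon of a primary amide, which bears the amino group and the doubly bonded O8. In the drawing, C3 and C6 share the methylene carbon as a neighbour, and C7 and O8 have no bond between them. In this step C6-C3 forms, C7-O8 forms, C3-C7 breaks, and C6-O8 drops to a single bond. At the saddle point the reacting atoms C3, C7, O8 and C6 make up a ring of four atoms. The product holds a new three-membered ring of C3, C6 and the methylene carbon. Beyond the ring, C3 bears its methyl group and hydrogen, while C6 bears the amino group and O8. O8 carries C7 as a formyl group, which makes a formate ester on the ring.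

In this class one molecule passes through the saddle point; level, geometries and harmonic frequencies: B3LYP-D3(BJ)/def2-SVP, gas phase; both barriers count from the minimum at the reactant end of the path. The energy that vibrations keep at absolute zero, the zero-point energy, differs between starting point and saddle point: that difference is added to the electronic barrier. -1.5 kcal/mol: that is the correction of this step, whose barrier is 71.6 kcal/mol in electronic energy and 70.1 kcal/mol with zero-point energy. -2.3 kcal/mol is the median correction over 118 of the class's steps, and -3.8 kcal/mol to -1.5 kcal/mol holds four in five of them; the step told here lies at the upper end of that range. On a further step of the class take 2.3 kcal/mol off the electronic barrier and keep a margin of 1.5 kcal/mol: that held in at least four of five counted steps. 71.6 kcal/mol less 2.3 kcal/mol leaves 69.3 kcal/mol; computed: 70.1 kcal/mol; the gap, 0.8 kcal/mol, lies inside the margin.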